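`CC(=O)c1ccc[c:9]([O:7]/[C:8](C)=[N:4]/C)c1`

What has to happen to the bonds C9-O7, C9-N4, O7-C8 and C8-N4 in the reaction `CC(=O)c1ccc[c:9]([O:7]/[C:8](C)=[N:4]/C)c1>>CC(=O)c1ccc[c:9]([N:4](C)[C:8](C)=[O:7])c1`, and what does each reacting atom carry on either side? The step drawn here, read from left to right, is a Chapman rearrangement. C9-N4 has to be made and C9-O7 has to be broken, while O7-C8 rises to a double bond and C8-N4 drops to a single bond. The reactant `C/[N:4]=[C:8](\C)[O:7][c:9]1cccc(C(C)=O)c1` is an aryl imidate. Its benzene ring of six carbons carries O7 at the ring carbon C9, and O7 joins that ring to C8. C8 holds O7 by a single bond, carries a methyl group, and is joined to N4 by a double bond. N4 carries a methyl group of its own and has no bond to the ring. The reacting atoms form the chain C9, O7, C8, N4, and the bond to be made joins its two ends. The ring also carries an acetyl group, meta to C9, with one ring carbon between the two points of attachment. None of the bonds of that acetyl group stands among those that change, and each methyl group keeps its atom. Both structures are neutral, with no formal charge on any atom, and the two are isomers. The product `CC(=O)c1ccc[c:9]([N:4](C)[C:8](C)=[O:7])c1` is a tertiary amide, and what is new in it is the link from the ring to nitrogen and the carbonyl group at C8. N4 now bears the ring, C8 and its methyl group; C8 bears O7, N4 and its methyl group; O7 is bound to C8 alone. B3LYP-D3(BJ)/def2-SVP for energies, geometries and harmonic frequencies alike, an ideal gas at 298.15 K and 1 atm; in this class one molecule passes through the saddle point, and barriers count from the reactant at its lowest located minimum. From electronic to Gibbs free energy a barrier adds three changes: zero-point energy, thermal enthalpy, and entropy times minus the temperature. This reaction's barrier: 40.7 kcal/mol in electronic energy, 39.7 kcal/mol in free energy; the correction is -1.0 kcal/mol. Four in five of 127 counted reactions of the class show a correction from -1.7 kcal/mol to -0.5 kcal/mol, median -1.0 kcal/mol; here it lies inside that range. For a further reaction of the class: its electronic barrier less 1.0 kcal/mol, margin 0.7 kcal/mol: enough in at least four of five counted reactions. Here: 40.7 kcal/mol less 1.0 kcal/mol leaves 39.7 kcal/mol, against 39.7 kcal/mol computed: 0.0 kcal/mol apart, inside the margin.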